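`CC[C@@H:5](CC(=O)OC)[C:7](=O)[N:3]=[N+:4]=[N-:2]>>CC[C@@H:5](CC(=O)OC)[N:3]=[C:7]=O.[N:4]#[N:2]`

`CC[C@@H:5](C(C)C)[C:7](=O)[N:3]=[N+:4]=[N-:2]>>CC[C@@H:5](C(C)C)[N:3]=[C:7]=O.[N:4]#[N:2]`

One class holds both reactions shown: taken from left to right as drawn, either one is a Curtius rearrangement.

Same in both: the left-hand side is one molecule, an acyl azide, with the carbonyl carbon C7 between C5 and the azide chain of N3, N4 and N2. The right-hand side is two molecules, an isocyanate and dinitrogen. Same bond changes in both members, too. New on the right-hand side: the C5-N3 bond. Gone: C5-C7 and N3-N4. C7-N3 rises to a double bond, and N4-N2 rises to the triple bond of dinitrogen. The formal charges on N4 and N2 are gone as well. The one thing that differs is the group on C5: a (methoxycarbonyl)methyl group in the (methoxycarbonyl)methyl member, an isopropyl group in the isopropyl member. C5 is itself an atom whose bonds change, so the group sits directly on such an atom, on both sides of each reaction. Through C5 it is linked to C7 on the left-hand side and to N3 on the right-hand side. Its remaining atoms stand further off: in the (methoxycarbonyl)methyl member a methylene carbon joins C5 to the ester carbonyl carbon, and in the isopropyl member one carbon on C5 carries two methyl groups.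

Either member's reaction energy is a difference between the separate, relaxed molecules of the two sides: right-hand side less left-hand side; neither kind of energy has structures of its own: structures and harmonic frequencies are those of B3LYP-D3(BJ)/def2-SVP; a difference of 1.0 kcal/mol or less is too close to call; above that, the lower reaction energy is the more negative or less positive one; neither the level nor the medium changes: each number is a reaction energy at B3LYP-D3(BJ)/def2-SVP in the gas phase; free energy is meant at 298.15 K, with each molecule as an ideal gas at 1 atm; two product molecules have more free motion than the one reactant had, and only the free energy counts that gain of entropy.

In electronic energy the (methoxycarbonyl)methyl member shows a reaction energy of -44.9 kcal/mol, the isopropyl member one of -45.5 kcal/mol: too close to call, the difference being 0.6 kcal/mol.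

For the reaction energy in free energy the calculation returns -56.8 kcal/mol for the (methoxycarbonyl)methyl member and -58.3 kcal/mol for the isopropyl member; the isopropyl member's reaction energy is the lower of the two, by 1.5 kcal/mol.

On paper, the isopropyl member's reaction forwards and the (methoxycarbonyl)methyl member's backwards add up to an exchange, whose energy is the isopropyl member's reaction energy less the (methoxycarbonyl)methyl member's.

The shifts from electronic energy to free energy are -11.9 kcal/mol (the (methoxycarbonyl)methyl member) and -12.8 kcal/mol (the isopropyl member); the difference reads -0.6 kcal/mol in electronic energy and -1.5 kcal/mol in free energy and so changes by 0.9 kcal/mol.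

From 203 reactions of this class 297 pairs were formed and counted: the median sizes are 12.7 kcal/mol for the shift of a reaction energy and 0.4 kcal/mol for the change of a difference; in eight pairs out of ten the change stays at 0.8 kcal/mol or less; ranking is possible in electronic energy for 148 pairs: in free energy the ranking comes out the same in 126, opposite in none, too close to call in 22; this pair was itself counted.

Given a further pair from this class, the difference in electronic energy is kept as the estimate in free energy, with 0.8 kcal/mol either way covering eight cases out of ten; the ranking is kept in 126 of 148 ranked pairs; for a single reaction energy the median shift is 12.7 kcal/mol, two times the difference's 0.4 kcal/mol or more; the counts compare one setting with the other and give no verdict on the harmonic treatment.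

For this pair the rule is off by 0.9 kcal/mol, a miss outside the 0.8 kcal/mol that covers eight pairs in ten; the call is too close in electronic energy; in free energy the lower reaction energy belongs to the isopropyl member.

How often such an estimate holds was counted on some computed cases of the class; for further cases it may hold less often.

B3LYP-D3(BJ)/def2-SVP puts the electronic reaction energies too high: on the same geometries ωB97M-V/def2-TZVP gives -52.9 kcal/mol for the (methoxycarbonyl)methyl member and -54.4 kcal/mol for the isopropyl member.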